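`C[Si](C)(C)C[C@H:8]1[CH:6]=[CH:3][CH2:2][N:7]=[N:5]1`

What can be read off before any energy enters? The reactant has a six-membered ring. C8 carries a trimethylsilylmethyl group and one hydrogen, and it is bonded to N5 and to C6. The carbon next to the other nitrogen, C2, is a methylene group bonded to N7. N5 and N7 are joined by a double bond, and C6 and C3 by another. The reaction as drawn is `C[Si](C)(C)C[C@H:8]1[CH:6]=[CH:3][CH2:2][N:7]=[N:5]1>>C[Si](C)(C)C/[CH:8]=[CH:6]/[CH:3]=[CH2:2].[N:7]#[N:5]`. As drawn, from left to right, this step is a retro-Diels-Alder loss of dinitrogen from a 3,6-dihydropyridazine to a diene.

What has to change to get from one side to the other? Two bonds break, C8-N5 and C2-N7. C8-C6 rises to a double bond, C3-C2 rises to a double bond, and C6-C3 drops to a single bond. N7-N5 ends as the triple bond of dinitrogen, which leaves the four ring carbons behind as a chain.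

A sceptic now has several things to ask. How high is the saddle point of this step? From which starting point is that height counted? What happens to the number when the level of theory is changed on the same geometries? And where does the step end in energy?

A height needs its terms stated. Barriers are counted from the reactant at its lowest located minimum; unless something else is named they are given in electronic energy, in the gas phase, at ωB97M-V/def2-TZVP//B3LYP-D3(BJ)/def2-SVP. For this saddle point the calculation gives a barrier in electronic energy above the reactant at its lowest located minimum at ωB97M-V/def2-TZVP//B3LYP-D3(BJ)/def2-SVP in the gas phase that comes to 10.5 kcal/mol.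

Where else can the count begin? The path has a minimum at its reactant end, and that minimum is a starting point of its own. Counted from there, the calculation reports a barrier in electronic energy above the minimum at the reactant end of the path at ωB97M-V/def2-TZVP//B3LYP-D3(BJ)/def2-SVP in the gas phase that comes to 10.2 kcal/mol.

The next test leaves the structures alone and changes the method applied to them. On the geometries optimised at B3LYP-D3(BJ)/def2-SVP, the saddle point's and those of the minima on both sides, the barrier in electronic energy above the reactant at its lowest located minimum in the gas phase comes to 8.0 kcal/mol at B3LYP-D3(BJ)/def2-SVP, 6.9 kcal/mol at B3LYP-D3(BJ)/6-31G(d), 9.6 kcal/mol at M06-2X/6-311+G(d,p) and 10.5 kcal/mol at ωB97M-V/def2-TZVP.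

How large is each shift, measured from the level that produced the geometries? Set against B3LYP-D3(BJ)/def2-SVP, B3LYP-D3(BJ)/6-31G(d)//B3LYP-D3(BJ)/def2-SVP lowers the barrier, counted from the reactant at its lowest located minimum, by 1.1 kcal/mol, both in electronic energy in the gas phase. Set against B3LYP-D3(BJ)/def2-SVP, M06-2X/6-311+G(d,p)//B3LYP-D3(BJ)/def2-SVP raises the barrier, counted from the reactant at its lowest located minimum, by 1.6 kcal/mol, both in electronic energy in the gas phase.

One question remains: where does the step lead? The step shows a reaction energy in electronic energy between the minima at the two ends of the path at B3LYP-D3(BJ)/def2-SVP in the gas phase that comes to -33.7 kcal/mol. It also shows a reaction energy in electronic energy between the minima at the two ends of the path at ωB97M-V/def2-TZVP//B3LYP-D3(BJ)/def2-SVP in the gas phase that comes to -36.6 kcal/mol.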